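A: Read the drawn reactant, `C[CH2:9][CH2:8][N:3](N)C(N)=O`. C8 is a methylene carbon bonded to N3, to H8 and to C9. N3 also bears an amino group and the carbonyl carbon of a urea unit. C9 is the middle methylene of the propyl chain and holds a methyl group.

B: Which bonds change?

A: C8-H8 breaks, C8-C9 breaks and C9-H8 forms. The products as drawn are `[H]/[C-:8]=[N+:3](\N)C(N)=O` and ethane, `C[CH3:9]`. The three reacting atoms form a ring of three atoms at the transition state.

B: What would one say from the structures alone?

A: The forecaster reasoned that the product carbon gets only moderate help from the lone pair on N3, since the carbonyl group was thought to claim that pair too. It therefore expected the products to be costly. The forecaster assumed a further barrier for the reverse reaction and expected the forward barrier to be the two combined.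

B: And the geometry?

A: The forecaster pictured the ethyl fragment swinging off C8, with the carbon-carbon bond expected to be greatly stretched. The hydrogen should bridge the two carbons, and the forecaster thought that it would keep considerable contact with C8. The forecaster concluded that C8-C9 would be further along than C8-H8.

Bond orders (Wiberg, IAO basis) and IAO charges are ours, at B3LYP-D3(BJ)/def2-SVP on the geometries of the RGD1 data set. The saddle point and the energies are that set's own: electronic energies at B3LYP-D3/TZVP in the gas phase, each side as the set optimised it, each molecule on its own. The set assigned the saddle point to this reaction with a trained classifier, and it reports no path followed from it at a DFT level.

B: Take the geometry of the three-atom ring.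

A: The optimised saddle point shows lengths of 1.43 Å for C9-H8 and 1.19 Å for C8-H8 and 2.24 Å for C8-C9 at the transition state.

B: The stretched carbon-carbon bond, then.

A: The forecast of 2.20 Å for C8-C9 is 0.04 Å shorter than the calculated value and counts as a hit. For the hydrogen's old bond, the forecast of 1.30 Å for C8-H8 is 0.11 Å longer than the calculated value and counts as a hit.

B: How far has each bond come in bond order?

A: In shares of the change: C8-C9 has made 46% of its change in bond order, and C8-H8 has made 32% of its change in bond order. C9-H8 has made 31% of its change in bond order. Between the new bond and the carbon-carbon bond, at the transition state, C9-H8 is less advanced than C8-C9.

B: What about the two breaking bonds against each other?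

A: The blind forecast that C8-C9 would be further along than C8-H8 at the transition state has the numbers leaning in its favour: they put C8-C9 ahead, though not by enough on every measure for a firm call.

B: Does N3 take part at the saddle point?

A: The bond-order analysis returns a C8-N3 bond order of 1.24 at the transition state.

B: Where does the saddle point stand between the two sides?

A: On average the three forming and breaking bonds stand at 37% of their change in bond order, and the transition state is early.

B: Now the energies. How high is the climb?

A: The calculation finds a barrier of 76.2 kcal/mol above the reactant. On that height, the blind forecast of 97.0 kcal/mol for the barrier lies 20.8 kcal/mol over the calculated value.

B: And the two sides?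

A: The step comes with a 56.1 kcal/mol reaction energy.

B: That leaves the way back.

A: Ethane and its partner face a reverse barrier of 20.1 kcal/mol above the separate products.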